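`COC[C:4]1=[N:8][C@H:7](C)[CH2:2]1`

A methoxymethyl group on C4 and a methyl group on C7 are the two substituents that the ring carries in `COC[C:4]1=[N:8][C@H:7](C)[CH2:2]1>>COC[C:4](/[N:8]=[CH:7]/C)=[CH2:2]`. As drawn, from left to right, this step is a four-electron ring opening of a 1-azetine.

The reactant is a neutral molecule with a four-membered ring made up of C4, N8, C7 and C2. Within that ring, C4 and N8 share the double bond. C4 bears no hydrogen, and its bond outside the ring goes to the methylene of the side chain, whose oxygen carries a methyl group. That oxygen stands two bonds away from C4. N8 bears neither hydrogen nor substituent. C7 is the stereocentre of the ring: it is bonded to N8 and C2 and carries one hydrogen and the methyl group. C2 is a ring methylene with two hydrogens and no substituent. C4 and C7 stand across the ring from each other and share no bond. No atom carries a formal charge.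

One bond breaks: C2-C7, the ring bond between the methylene and the carbon bearing the methyl group. No bond forms between atoms that were unbonded. C2-C4 rises to a double bond. N8-C7 rises to a double bond. C4-N8 drops to a single bond.

The product is an open chain. C2 is now a terminal methylene, and C7 is an imine carbon bearing its hydrogen and methyl group, with its stereocentre gone. The new N8-C7 double bond is drawn with C4 and that methyl group on opposite sides.

B3LYP-D3(BJ)/def2-SVP, gas phase, for energies, geometries and harmonic frequencies alike; in this class one molecule passes through the saddle point, and both barriers count from the reactant at its lowest located minimum. The energy that vibrations keep at absolute zero, the zero-point energy, differs between starting point and saddle point: that difference is added. In electronic energy 31.6 kcal/mol, with zero-point energy 29.5 kcal/mol: this reaction's correction comes to -2.1 kcal/mol. Four in five of 329 counted reactions of the class show a correction from -2.1 kcal/mol to -1.5 kcal/mol, median -1.8 kcal/mol. For a further reaction of the class: its electronic barrier less 1.8 kcal/mol, margin 0.3 kcal/mol: enough in at least four of five counted reactions. For this reaction the median correction gives 29.8 kcal/mol, the computed barrier 29.5 kcal/mol: a gap of 0.3 kcal/mol, inside the margin.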